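Exam question: what happens along the path of the rearrangement `[H]/N=[CH:4]\[C:7](=C)/[CH:8]=[N:1]/C>>[H]/N=[CH:4]\[N:1](C)[CH:8]=[C:7]=C`?

The bond C4-N1 has to form and the bond C7-C4 has to break. In the reactant, C7 is a branching carbon: it carries a methylene end through a double bond and is joined by single bonds to C4 and to C8. C4 belongs to a carbon-nitrogen double bond whose nitrogen bears a hydrogen. C8 is doubly bonded to N1, and N1 bears a methyl group. In the product, C4 keeps its double bond to the nitrogen with the hydrogen and has N1 as its new neighbour. N1 now has three neighbours: C4, C8 and the methyl carbon. C7-C8 rises to a double bond, and C8-N1 drops to a single bond. C7 then stands between two double bonds, one to C8 and one to the methylene carbon. The methyl group stays on N1, and the methylene end stays on C7. The group around C4 has moved from C7 to N1 in the same step. The atoms that take part are C4, C7, C8 and N1, and at the transition state they form a ring of four atoms.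

To follow these changes along the path, two conventions are needed. By bond order is meant the Wiberg bond order in the IAO basis. What follows is electronic energy at B3LYP-D3(BJ)/def2-SVP in the gas phase wherever nothing else is named, with each barrier counted from the minimum at the reactant end of the path.

The atoms to look at are C4, N1 and C7. 50% into the stretch of the path in which the bonds change, the electronic energy at B3LYP-D3(BJ)/def2-SVP in the gas phase stands at 62.7 kcal/mol above the minimum at the reactant end of the path; C4-N1 is 1.58 Å long (bond order 0.73), C7-C4 is 1.79 Å long (0.65).

Where does the transition state lie? The transition state comes at 53% of the stretch of the path in which the bonds change, and judged by how far the bond changes have come, the transition state is central.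

How high is the barrier of this step? The calculation gives a barrier of 63.0 kcal/mol in electronic energy above the minimum at the reactant end of the path at B3LYP-D3(BJ)/def2-SVP in the gas phase. Beside it stands a barrier of 65.6 kcal/mol in electronic energy above the minimum at the reactant end of the path at ωB97M-V/def2-TZVP//B3LYP-D3(BJ)/def2-SVP in the gas phase. The path runs in one stage.

Turn again to C4 and its two partners, N1 and C7. 98% into the stretch of the path in which the bonds change, the electronic energy at B3LYP-D3(BJ)/def2-SVP in the gas phase stands at 26.8 kcal/mol above the minimum at the reactant end of the path; C4-N1 is 1.41 Å long (bond order 1.03), C7-C4 is 2.56 Å long (0.02). The point at 98% of that stretch is not the path's end: its energy stands 14.0 kcal/mol above the minimum at the product end of the path. The calculation arrives at a reaction energy in electronic energy between the minima at the two ends of the path at B3LYP-D3(BJ)/def2-SVP in the gas phase that comes to 12.8 kcal/mol.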